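`CO[C@H:6]([CH:9]=[CH2:5])[CH2:3][C:7](c1ccccc1)=[CH2:1]`

A methoxy group sits on C6 and a phenyl group on C7 in the step `CO[C@H:6]([CH:9]=[CH2:5])[CH2:3][C:7](c1ccccc1)=[CH2:1]>>CO/[CH:6]=[CH:9]/[CH2:5][CH2:1][C:7](c1ccccc1)=[CH2:3]`. On the left, C6 is bonded to the vinyl carbon C9, whose double bond runs to the terminal carbon C5, and to the methylene carbon C3. C3 is in turn bonded to C7, which holds a methylene end, C1, by a double bond. The chain of six carbons, C5, C9, C6, C3, C7 and C1, has a double bond at each end and the C6-C3 bond in the middle.

Which bonds change on the way to the right-hand side? The two ends of the chain meet: C1-C5 forms, and C6-C3 breaks. C9-C6 rises to a double bond, C3-C7 rises to a double bond, C5-C9 drops to a single bond and C7-C1 drops to a single bond. The methoxy group now stands on a double bond at C6, and the phenyl group remains on C7, which has C3 as its new methylene end.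

As drawn, from left to right, this step is a Cope rearrangement.

What is the shape of the saddle point between the two sides? In the calculation, its reacting atoms form a ring of six atoms, a chair. The saddle point and the minima on both sides were optimised at B3LYP-D3(BJ)/def2-SVP, and every other level is a single point on those geometries. Two questions remain open. How far does the barrier differ from level to level, and what is the energy between the two sides at each level?

The level is B3LYP-D3(BJ)/def2-SVP in the gas phase and the energies are given in electronic energy, unless something else is named; a barrier is counted from the reactant at its lowest located minimum.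

What does another basis set do to the barrier on these geometries? Going from B3LYP-D3(BJ)/def2-SVP to B3LYP-D3(BJ)/6-31G(d)//B3LYP-D3(BJ)/def2-SVP, in electronic energy in the gas phase, moves the barrier, counted from the reactant at its lowest located minimum, by 0.0 kcal/mol, which counts as about the same.

And the two remaining levels, taken one at a time? Then, going from B3LYP-D3(BJ)/def2-SVP to M06-2X/def2-TZVP//B3LYP-D3(BJ)/def2-SVP, in electronic energy in the gas phase, raises the barrier, counted from the reactant at its lowest located minimum, by 3.9 kcal/mol. For the remaining level, going from B3LYP-D3(BJ)/def2-SVP to ωB97M-V/def2-TZVP//B3LYP-D3(BJ)/def2-SVP, in electronic energy in the gas phase, raises the barrier, counted from the reactant at its lowest located minimum, by 6.9 kcal/mol.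

With the shifts settled, how high is the barrier itself at each level? The calculation starts from a 30.7 kcal/mol barrier in electronic energy above the reactant at its lowest located minimum at B3LYP-D3(BJ)/def2-SVP in the gas phase. Beside it stands a 30.7 kcal/mol barrier in electronic energy above the reactant at its lowest located minimum at B3LYP-D3(BJ)/6-31G(d)//B3LYP-D3(BJ)/def2-SVP in the gas phase. Next comes a 34.7 kcal/mol barrier in electronic energy above the reactant at its lowest located minimum at M06-2X/def2-TZVP//B3LYP-D3(BJ)/def2-SVP in the gas phase. The remaining single point gives a 37.6 kcal/mol barrier in electronic energy above the reactant at its lowest located minimum at ωB97M-V/def2-TZVP//B3LYP-D3(BJ)/def2-SVP in the gas phase.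

Now the reaction energies: what separates the two sides of the step at each level? The optimised structures have a reaction energy of -4.7 kcal/mol in electronic energy between the separate, relaxed molecules of the two sides at B3LYP-D3(BJ)/def2-SVP in the gas phase. The single points begin with a reaction energy of -4.1 kcal/mol in electronic energy between the separate, relaxed molecules of the two sides at B3LYP-D3(BJ)/6-31G(d)//B3LYP-D3(BJ)/def2-SVP in the gas phase. Next comes a reaction energy of -3.8 kcal/mol in electronic energy between the separate, relaxed molecules of the two sides at M06-2X/def2-TZVP//B3LYP-D3(BJ)/def2-SVP in the gas phase. The remaining single point gives a reaction energy of -3.1 kcal/mol in electronic energy between the separate, relaxed molecules of the two sides at ωB97M-V/def2-TZVP//B3LYP-D3(BJ)/def2-SVP in the gas phase.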